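`C[Se@:9](=[O:3])[C:4]1(C2OCCO2)CCC[CH2:8]1>>C[Se:9][OH:3].C1C[C:4](C2OCCO2)=[CH:8]C1`

`C[Se@:9](=[O:3])[C:4]1(c2c(F)c(F)c(F)c(F)c2F)CCC[CH2:8]1>>C[Se:9][OH:3].Fc1c(F)c(F)c([C:4]2=[CH:8]CCC2)c(F)c1F`

The pair shown is made of two reactions of a single class: each time, from left to right as drawn, a selenoxide syn elimination.

One change separates the two structures: the group on C4 is a 1,3-dioxolan-2-yl ring in the 1,3-dioxolan-2-yl member and a pentafluorophenyl ring in the pentafluorophenyl member. In the 1,3-dioxolan-2-yl member, the atom bonded to C4 is the ring carbon between the two oxygens. In the pentafluorophenyl member, it is a carbon of a benzene ring with a fluorine on each of the other five ring carbons.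

Left-hand side, each member: one molecule, built on a cyclopentane ring. C4 is a ring carbon carrying the varied group and Se9. Se9 carries a methyl group and has a double bond to O3. C8 is a ring neighbour of C4, and H8 is one of its hydrogens.

Right-hand side, each member: two molecules. One is a small selenium compound with the methyl group on Se9, a single bond from Se9 to O3, and the former H8 on O3. The other is a cyclopentene with C4 and C8 as its alkene carbons.

Bond changes, for both members: H8-O3 forms, H8-C8 breaks, C4-Se9 breaks, and C8-C4 rises to a double bond. The selenium-oxygen bond is drawn double on the left and single on the right.

The varied group sits directly on C4, an atom whose bonds change, on both sides: beside Se9 on the left, on the alkene carbon on the right.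

One definition serves both members: right-hand side less left-hand side, taken between the separate, relaxed molecules of the two sides; the structures of reactants and products were optimised once, at B3LYP-D3(BJ)/def2-SVP, and their harmonic frequencies come from that level too; lower means further towards the negative; at 1.0 kcal/mol or less apart, two reaction energies are too close to call; the level B3LYP-D3(BJ)/def2-SVP and the gas phase are common to the four reaction energies; the conditions behind a free energy are an ideal gas at 1 atm for each molecule, and 298.15 K; where one molecule becomes two, vibration is traded for the free motion of a further molecule, and the entropy so gained puts the reaction energy in free energy below the electronic one.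

The reaction energies in electronic energy are 4.6 kcal/mol (the 1,3-dioxolan-2-yl member) and -1.9 kcal/mol (the pentafluorophenyl member): a difference of 6.5 kcal/mol, and the pentafluorophenyl member lies lower.

The 1,3-dioxolan-2-yl member's reaction energy in free energy amounts to -11.1 kcal/mol, the pentafluorophenyl member's to -17.5 kcal/mol, so that the pentafluorophenyl member lies 6.4 kcal/mol lower.

The difference, the pentafluorophenyl member's reaction energy less the 1,3-dioxolan-2-yl member's, is itself a reaction energy: that of a formal exchange, the pentafluorophenyl member's reaction run forwards and the 1,3-dioxolan-2-yl member's run backwards.

The shifts from electronic energy to free energy are -15.7 kcal/mol (the 1,3-dioxolan-2-yl member) and -15.6 kcal/mol (the pentafluorophenyl member); the difference reads -6.5 kcal/mol in electronic energy and -6.4 kcal/mol in free energy and so changes by 0.1 kcal/mol.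

From 71 reactions of this class 67 pairs were formed and counted: signs aside, the median is 15.4 kcal/mol for a reaction energy's shift and 0.7 kcal/mol for a difference's change, and 1.5 kcal/mol bounds the change in eight pairs out of ten; a lower member is named in electronic energy in 49 pairs; in free energy that member stays lower in 42, gives way in 1, and the call is too close in 6; this pair is one of the pairs counted for the class.

Looking ahead to the next pair of this class, the difference in free energy can be put equal to the one in electronic energy, a rule that is off by 1.5 kcal/mol or less eight times out of ten; the lower member stays the lower in 42 of 49 pairs that can be ranked; for a single reaction energy the median shift is 15.4 kcal/mol: at least twice a difference's 0.7 kcal/mol; what is measured is the change of the kind of energy, not the error of the harmonic treatment.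

This pair's own difference changes by 0.1 kcal/mol between the two settings, within the rule's 1.5 kcal/mol; in electronic energy as in free energy, the lower reaction energy belongs to the pentafluorophenyl member.

How often such an estimate holds was counted on some computed cases of the class; for further cases it may hold less often.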